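Which bonds have to be made and broken in this step: `CCCc1ccccc1[C:5]1=[CH:9][C:3](=[O:4])[C:6](=[O:10])[O:8]1>>CCCc1ccccc1[C:5]([CH:9]=[C:3]=[O:4])=[O:8].[C-:6]#[O+:10]`?

The step drawn here, read from left to right, is a loss of carbon monoxide from a furan-2,3-dione to an alpha-oxoketene. Two bonds break, O8-C6 and C6-C3, and both end at C6. The other changes lie between atoms that are already joined in the reactant.

The reactant has a five-membered ring that runs through O8, C5, C9, C3 and C6 and closes back on O8. O8 is the ring oxygen, singly bonded to C5 and to C6. C6 carries O10 and C3 carries O4, each as a carbonyl oxygen, and C6-C3 joins these two carbonyl carbons. C5 and C9 share the ring's carbon-carbon double bond. C9 bears one hydrogen, and C5 bears a phenyl group with a propyl chain on the ring carbon next to the point of attachment.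

With both bonds gone, the ring is open and C6 has O10 as its only partner. That pair is drawn with a triple bond, a negative formal charge on C6 and a positive one on O10. O8 is left bonded to C5 alone, and O8-C5 rises to a double bond, giving a ketone carbonyl. C9-C5 drops to a single bond. C3-C9 rises to a double bond. C3 now has double bonds to both C9 and O4, and this is the ketene end of the product.

All barriers rest on electronic energies from B3LYP-D3(BJ)/def2-SVP; every structure stays as optimised in the gas phase; a solvent model changes the energy alone; every barrier is taken from the reactant at its lowest located minimum. This step's barrier stands at 28.2 kcal/mol in the gas phase and at 31.6 kcal/mol in a conductor-like polarizable continuum model of acetonitrile; that makes a shift of +3.4 kcal/mol. Looking at all 368 counted steps of this class, the barrier shifts by a median of +3.1 kcal/mol, in eight of ten steps by +1.8 kcal/mol to +3.7 kcal/mol; this step belongs to those counted and lies within that span. When a further step of the class is taken up, the barrier in the conductor-like model of acetonitrile is estimated as the one in the gas phase plus 3.1 kcal/mol, in most cases within 1.3 kcal/mol, the farthest that the span runs from its median; such a margin leaves the continuum model's own error aside. For the step at hand, 28.2 kcal/mol plus 3.1 kcal/mol gives 31.3 kcal/mol, and the calculation in the conductor-like model of acetonitrile has 31.6 kcal/mol; the two lie 0.3 kcal/mol apart, inside the margin; without the 3.1 kcal/mol of the rule the gap is 3.4 kcal/mol.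

How often such an estimate holds was counted on some computed cases of the class; for further cases it may hold less often.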